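Student: Which bonds change when ethene meets this cyano imine, and how high is the barrier?

Begin with the drawings. One reactant is `[CH2:4]=[CH2:1]`, two methylene groups joined by a double bond and nothing else. The other is `CC/[C:6]([C:2]#N)=[N:5]/[H]`. Its carbon C6 bears three things: an ethyl group, a cyano group attached through C2, and the double bond to N5. N5 bears H5. The products are `CC[C:6]#[N:5]` and `N#[C:2][CH2:1][CH3:4]`, two molecules of one and the same nitrile, made from different atoms.

Set the two sides next to each other. C4-H5 forms and C2-C1 forms. N5-H5 breaks and C2-C6 breaks. The double bond between C6 and N5 is drawn as a triple bond in the product, and the double bond between C1 and C4 is drawn as a single bond. Count the reacting atoms round: H5, N5, C6, C2, C1, C4. They form a ring of six atoms at the transition state.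

What would one expect from the drawings alone? The forecaster reasoned that a hydrogen and a cyano group are handed to ethene in a single six-membered arrangement. It reasoned that the trade of bonds should release energy, and that this should ease the climb. The forecaster argued that ethene carries no group to help it, that the imine must give up its hydrogen, and that two molecules must be brought into one ring, so it expected the climb to remain demanding. The forecaster pictured the cyano carbon bridging between its old and its new partner. It reasoned that the linear cyano group could keep partial bonds on both sides, so the bond to C6 should be strongly stretched. The forecaster thought that the new bond to hydrogen would still be long, and it expected the breaking carbon-carbon bond to be the more advanced of the two.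

Now the geometry. The calculation gives lengths of 1.35 Å for C4-H5 and 1.74 Å for C2-C1 and 1.23 Å for N5-H5 and 1.69 Å for C2-C6 at the transition state. On the new bond to hydrogen: the forecast of 1.42 Å for C4-H5 is 0.07 Å longer than the calculated value and counts as a hit. On the bond that releases the cyano group: the forecast of 2.10 Å for C2-C6 is 0.41 Å longer than the calculated value.

How far has each bond changed? A word on the measure: the bond orders are of Wiberg's kind, in the IAO basis and the charges are IAO charges, at B3LYP-D3(BJ)/def2-SVP on the data set's geometries. The cyano carbon shows C2-C1 with a bond order of 0.68 at the transition state and C2-C6 with a bond order of 0.70. In shares of the whole change, C2-C1 has made 64% of its change in bond order, and C2-C6 has made 32% of its change in bond order. On the two bonds of C2: C2-C1 is further along than C2-C6 at the transition state. For the hydrogen, C4-H5 has made 42% of its change in bond order at the transition state, and N5-H5 has made 44% of its change in bond order. On the pair that the forecaster compared: the blind forecast that C2-C6 would be further along than C4-H5 at the transition state has the numbers leaning against it: they put C4-H5 ahead, though not by enough on every measure for a firm call. Over all four, the four forming and breaking bonds have made 46% of their change in bond order on average at the transition state, and this is a central transition state.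

Which atoms carry the charge in the ring? The calculation finds C4 with a charge of -0.37 e at the transition state and H5 with a charge of 0.21 e.

Then the energies, and the convention comes with them: unless something else is named, an energy here is an electronic energy at B3LYP-D3/TZVP in the gas phase, and a barrier is counted from the separate reactants, each as the data set optimised it on its own. The energies are the RGD1 data set's own, at B3LYP-D3/TZVP; the set assigned the saddle point to this reaction with a trained classifier and reports no path followed from it at a DFT level; bond orders and charges are ours, at B3LYP-D3(BJ)/def2-SVP on the data set's geometries. The calculation gives a barrier of 41.9 kcal/mol in electronic energy at B3LYP-D3/TZVP in the gas phase (above the separate reactants, each as the data set optimised it on its own). On that height: the blind forecast of 33.0 kcal/mol for the barrier in electronic energy at B3LYP-D3/TZVP in the gas phase (above the separate reactants, each as the data set optimised it on its own) lies 8.9 kcal/mol under the calculated value. For the two sides, the calculation gives a reaction energy in electronic energy at B3LYP-D3/TZVP in the gas phase (between the molecules of the two sides, each as the data set optimised it on its own) that comes to -26.2 kcal/mol. For the way back, the calculation gives a reverse barrier of 68.1 kcal/mol in electronic energy at B3LYP-D3/TZVP in the gas phase (above the separate products, each as the data set optimised it on its own).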